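`CO[CH2:8]/[CH:5]=[CH:6]\[CH:3]=[CH2:4]>>CO/[CH:8]=[CH:5]/[CH:6]=[CH:3]\[CH3:4]`

`Cl[CH2:8]/[CH:5]=[CH:6]\[CH:3]=[CH2:4]>>Cl/[CH:8]=[CH:5]/[CH:6]=[CH:3]\[CH3:4]`

Each of the two reactions drawn here, read from left to right, is a [1,5]-sigmatropic hydrogen shift.

In the methoxy member and the chloro member alike, the reacting skeleton is an open chain of five carbons, running C8, C5, C6, C3, C4, with double bonds at C5-C6 and C3-C4 and a methylene end at C4. C8 is the saturated carbon at the opposite end of the chain, and it carries the migrating hydrogen H8. In both reactions the H8-C8 bond breaks and the H8-C4 bond forms. In the same step C8-C5 and C6-C3 each rise to a double bond, while C5-C6 and C3-C4 each drop to a single bond. The one group that is changed, a methoxy group in one member and a chlorine atom in the other, stands directly on C8, the atom that loses H8. Each product is a conjugated diene running from a methyl group at C4 to C8, which keeps its group and one hydrogen.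

A gap is called only where it is larger than 1.0 kcal/mol; one set of geometries, from the gas phase, serves both media; all barriers here are electronic energies from one level, B3LYP-D3(BJ)/def2-SVP; either member's barrier starts from the reactant at its lowest located minimum.

For the methoxy member the barrier in the gas phase is 31.2 kcal/mol, for the chloro member it is 33.1 kcal/mol; the methoxy member's is the lower by 1.9 kcal/mol.

The barriers in a conductor-like polarizable continuum model of acetonitrile are 31.3 kcal/mol for the methoxy member and 33.9 kcal/mol for the chloro member; the gap is 2.6 kcal/mol, and the lower barrier is the methoxy member's.

The barriers move by +0.1 kcal/mol for the methoxy member and by +0.8 kcal/mol for the chloro member between the gas phase and the conductor-like model of acetonitrile; taken as the chloro member's barrier less the methoxy member's, the gap is +1.9 kcal/mol in the gas phase and +2.6 kcal/mol in the conductor-like model of acetonitrile, a move of 0.7 kcal/mol.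

For the 146 pairs counted in this class, which 105 reactions make up, the sizes of the moves have these medians: 0.4 kcal/mol for a barrier, 0.2 kcal/mol for a gap; for eight of ten gaps the move is 0.6 kcal/mol or less; where the gap is called in the gas phase, in 58 pairs, the order holds in the conductor-like model of acetonitrile in 53, turns in none and is too close to call in 5; this pair is among those counted.

As for a further pair of this class, the gap in the conductor-like model of acetonitrile is estimated as the gap in the gas phase, plus or minus 0.6 kcal/mol in eight cases of ten; a single barrier is another matter: its median move, 0.4 kcal/mol, is at least twice the gap's, 0.2 kcal/mol; these numbers are on the change of medium alone, not on how true the continuum model is.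

The gap of this pair moves by 0.7 kcal/mol, which lies beyond the 0.6 kcal/mol of eight in ten; the pair's order holds: the methoxy member has the lower barrier in the gas phase and in the conductor-like model of acetonitrile.

How often such an estimate holds was counted on some computed cases of the class; for further cases it may hold less often.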